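Two bonds have to be made in `[CH:8]#[N+:3][NH-:5].COC(=O)[C:7](NC(C)=O)=[CH2:1]>>COC(=O)[C@:7]1(NC(C)=O)[CH:8]=[N:3][NH:5][CH2:1]1`, C8-C7 and N5-C1, and none has to be broken outright. As drawn, from left to right, this step is a 1,3-dipolar cycloaddition of a nitrile imine to an alkene.

What are the two molecules? The nitrile imine `[CH:8]#[N+:3][NH-:5]` is a chain of three heavy atoms. C8 carries one hydrogen and is triple-bonded to N3, which carries the formal positive charge and no hydrogen. N3 is singly bonded to N5, which carries one hydrogen and the formal negative charge.

What does the alkene bring? In `COC(=O)[C:7](NC(C)=O)=[CH2:1]` the double bond lies between C7 and C1. C1 is a methylene end. C7 carries two groups: a methyl ester group, joined through its carbonyl carbon, and an acetamido group, joined through its nitrogen.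

Which end meets which? The two ends of the chain are C8 and N5. C8 bonds to C7, the carbon with the two groups, and N5 bonds to C1, the methylene end.

What becomes of the multiple bonds already there? C7-C1 drops to a single bond. C8-N3, a triple bond as drawn in the nitrile imine, stands as a double bond in the product. The formal charges on N3 and N5 are gone, and the product is drawn neutral.

What is new in the product `COC(=O)[C@:7]1(NC(C)=O)[CH:8]=[N:3][NH:5][CH2:1]1`? It holds a five-membered ring of C7, C8, N3, N5 and C1. C7 now bears the ester group, the acetamido nitrogen, C8 and C1, and it is drawn as a stereocentre of one configuration.

Gas phase, electronic energies, barriers from the complex of the two partners; the geometries come from B3LYP-D3(BJ)/def2-SVP. Counted from the separated molecules this step's barrier at M06-2X/def2-TZVP is 5.9 kcal/mol: the two first bind to a complex 7.1 kcal/mol below them, and it is from that complex that the climb to the saddle point starts; so the barriers here count from it.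

-0.6 kcal/mol: by so much this step's barrier moves from M06-2X/def2-TZVP, 13.0 kcal/mol, to ωB97M-V/def2-TZVP, 12.4 kcal/mol. That move has a median of -1.0 kcal/mol in its class (285 steps computed alike) and runs from -1.4 kcal/mol to -0.5 kcal/mol in eight of ten: this step lies inside that span. In eight of ten or more of these steps the class's median, added to the barrier at M06-2X/def2-TZVP, gave the barrier at ωB97M-V/def2-TZVP to within 0.5 kcal/mol: on a next step of the class computed alike allow for that much. For this step the sum is 12.0 kcal/mol and the barrier at ωB97M-V/def2-TZVP 12.4 kcal/mol: 0.4 kcal/mol apart, within the allowance; taken as it is, the barrier at M06-2X/def2-TZVP misses that at ωB97M-V/def2-TZVP by 0.6 kcal/mol; this step is itself among the 285 steps counted.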